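One bond has to be made and one broken in `C[C:9]#[C:1][C@@H:2](C1OCCO1)[O:5][S:7]C>>C[C:9](=[C:1]=[CH:2]C1OCCO1)[S@@:7](C)=[O:5]`: C9-S7 forms and C2-O5 breaks. The step drawn here, read from left to right, is a [2,3]-sigmatropic rearrangement of a propargylic sulfenate to an allenyl sulfoxide. The reactant has a triple bond between C9 and C1, and C1 is joined to C2. C9 carries a methyl group. C2 is a stereocentre as drawn: it bears one hydrogen, the oxygen O5 and a dioxolane ring, a saturated ring of five atoms joined to C2 through the carbon that holds both ring oxygens. O5 is bound to S7, and S7 bears a methyl group. At the saddle point the reacting atoms C9, C1, C2, O5 and S7 form a ring of five atoms. In the product C9-C1 drops to a double bond, C1-C2 rises to a double bond and O5-S7 rises to a double bond. The new allene unit runs through C9, C1 and C2: C9 now bears the methyl group and S7, and C2 the hydrogen and the dioxolane ring. S7, now the drawn stereocentre, bears its methyl group and O5 as the sulfoxide oxygen. Electronic energies in the gas phase, barriers from the reactant at its lowest located minimum; both levels on geometries from B3LYP-D3(BJ)/def2-SVP. Between B3LYP-D3(BJ)/def2-SVP and ωB97M-V/def2-TZVP this step's barrier moves by +1.0 kcal/mol: from 21.9 kcal/mol to 22.9 kcal/mol. Computed alike, 138 steps of its class show a median move of +1.5 kcal/mol; eight of ten of those steps lie between -0.5 kcal/mol and +4.0 kcal/mol: this step lies inside that span. The class moves by +1.5 kcal/mol in the median, by less than its allowance; on a single step the median may help or not; for a next step computed alike expect the barrier at ωB97M-V/def2-TZVP within 2.5 kcal/mol of its barrier at B3LYP-D3(BJ)/def2-SVP plus the class's median: of the steps counted, eight of ten or more bear that out. Before anything is added, this step's two barriers stand 1.0 kcal/mol apart; adding the median gives 23.4 kcal/mol and leaves 0.5 kcal/mol: within the allowance. None of the 138 steps counted is this step.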